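Question: how high is the barrier of the step `C[N+:9](=[CH2:7])[CH-:1]/[C:2](C)=[C:8](/c1ccco1)[CH3:4]>>C[N:9]([CH3:7])/[CH:1]=[C:2](/C)[C:8](c1ccco1)=[CH2:4]`, and how does that one figure change with the way it is quoted?

Answer: The bond H4-C7 has to form and the bond H4-C4 has to break. Reading the labels, C4 is the methyl carbon on C8, and C8 also carries the furan ring and is double-bonded to C2. C2 bears a methyl group of its own and is joined to C1, the carbon with the formal negative charge. C1 is joined to N9, which carries the formal positive charge, a methyl group and the double bond to the methylene carbon C7. So H4 has to pass from one end of the chain C4, C8, C2, C1, N9, C7 to the other. The drawn product shows further changes along that chain: C4-C8 rises to a double bond, C8-C2 drops to a single bond, C2-C1 rises to a double bond, and N9-C7 drops to a single bond. Both formal charges are gone in the product, and C7 ends as a new methyl group on N9.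

The step drawn here, read from left to right, is a [1,6] shift of hydrogen from a methyl group, cis to the dipole on the far carbon of the vinyl group, to the methylene end of a vinyl azomethine ylide, giving an N-methyl-1-aminodiene.

How high is the climb from the reactant minimum to the saddle point? How far does that figure move when the same structures are treated at other levels? What becomes of it in a continuum medium? And where does the step end?

Unless something else is named, an energy here is an electronic energy at ωB97M-V/def2-TZVP on geometries from B3LYP-D3(BJ)/def2-SVP in the gas phase and a barrier is counted from the minimum at the reactant end of the path. The step has a barrier of 5.8 kcal/mol in electronic energy above the minimum at the reactant end of the path at ωB97M-V/def2-TZVP//B3LYP-D3(BJ)/def2-SVP in the gas phase.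

That is one number for this saddle point, and the same structures carry others. Keeping the structures of the saddle point and of the minima on both sides as B3LYP-D3(BJ)/def2-SVP gave them, the barrier in electronic energy above the minimum at the reactant end of the path in the gas phase is 3.6 kcal/mol at B3LYP-D3(BJ)/def2-SVP, 3.5 kcal/mol at B3LYP-D3(BJ)/6-31G(d), 5.6 kcal/mol at M06-2X/6-311+G(d,p), 3.0 kcal/mol at ωB97X-D/def2-SVP and 5.8 kcal/mol at ωB97M-V/def2-TZVP.

Each alternative level can be set against the level that supplied the geometries. With the first alternative, in electronic energy in the gas phase, the change from B3LYP-D3(BJ)/def2-SVP to B3LYP-D3(BJ)/6-31G(d)//B3LYP-D3(BJ)/def2-SVP moves the barrier, counted from the minimum at the reactant end of the path, by 0.1 kcal/mol: the two values count as about the same. With the second, in electronic energy in the gas phase, the change from B3LYP-D3(BJ)/def2-SVP to M06-2X/6-311+G(d,p)//B3LYP-D3(BJ)/def2-SVP raises the barrier, counted from the minimum at the reactant end of the path, by 2.0 kcal/mol. With the third, in electronic energy in the gas phase, the change from B3LYP-D3(BJ)/def2-SVP to ωB97X-D/def2-SVP//B3LYP-D3(BJ)/def2-SVP moves the barrier, counted from the minimum at the reactant end of the path, by 0.6 kcal/mol: the two values count as about the same.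

The last variation concerns the medium around the reacting molecule. For one solvent, the barrier, counted from the minimum at the reactant end of the path, moves by 0.5 kcal/mol on the way from the gas phase into a conductor-like polarizable continuum model of acetonitrile, at B3LYP-D3(BJ)/def2-SVP, in electronic energy: the two values count as about the same. With a second treatment of that solvent, the barrier, counted from the minimum at the reactant end of the path, moves by 0.4 kcal/mol on the way from the gas phase into the SMD (solvation model based on density) continuum model of acetonitrile, at B3LYP-D3(BJ)/def2-SVP, in electronic energy: the two values count as about the same. Turning to the other solvent, the barrier, counted from the minimum at the reactant end of the path, moves by 0.3 kcal/mol on the way from the gas phase into a conductor-like polarizable continuum model of toluene, at B3LYP-D3(BJ)/def2-SVP, in electronic energy: the two values count as about the same. With its second treatment, the barrier, counted from the minimum at the reactant end of the path, moves by 0.1 kcal/mol on the way from the gas phase into the SMD (solvation model based on density) continuum model of toluene, at B3LYP-D3(BJ)/def2-SVP, in electronic energy: the two values count as about the same.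

The step has a reaction energy of -24.7 kcal/mol in electronic energy between the minima at the two ends of the path at ωB97M-V/def2-TZVP//B3LYP-D3(BJ)/def2-SVP in the gas phase. It also has a reaction energy of -19.6 kcal/mol in electronic energy between the minima at the two ends of the path at B3LYP-D3(BJ)/def2-SVP in the gas phase.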